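Notes to self on one step, as drawn: `COc1ccc([C@H:1]([CH:8]=[CH2:2])[O:7][C:3](C(F)(F)F)=[NH:4])cc1>>COc1ccc(/[CH:1]=[CH:8]/[CH2:2][NH:4][C:3](C(F)(F)F)=[O:7])cc1`.

The forecaster's first thought on seeing these structures was that the para-methoxyphenyl group on C1 would stabilize positive charge while O7-C1 stretched.

As drawn, from left to right, this step is a [3,3]-sigmatropic rearrangement of an allylic imidate to an amide (the Overman type).

Reading the drawing, O7-C1 breaks and N4-C2 forms. C1-C8 rises to a double bond and C8-C2 drops to a single bond. On the other side of the ring, C3-O7 rises to a double bond and N4-C3 drops to a single bond. The trifluoromethyl group sits on C3.

The forecaster inferred that bond breaking would run ahead of bond forming. The forecaster reasoned that the trifluoromethyl group would make O7 a better leaving group and N4 a poorer nucleophile. At the transition state O7-C1 should be clearly stretched and N4-C2 should still be long. The forecaster argued that turning an imidate into an amide would be strongly downhill, so the transition state should not be product-like. The forecaster expected the aryl group to bring the barrier well below what an unsubstituted allyl imidate would need. The forecaster concluded that one bond would be substantially broken and the other only partly made, with the transition state central overall.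

Now the calculation, starting with the geometry. At the saddle point the reacting atoms form a ring of six atoms, in a chair. The calculation locates this saddle point with a single imaginary frequency of 258i cm-1, and the path runs in one stage.

How far has each bond stretched? Starting with the breaking bond, the reactant has an O7-C1 distance of 1.45 Å at the reactant end of the path. The optimised saddle point has an O7-C1 distance of 2.09 Å at the transition state. The forecast of 2.20 Å for O7-C1 came out 0.11 Å too long, which counts as a hit.

Next, the forming bond. The same structure has an N4-C2 distance of 2.43 Å. The forecast of 2.40 Å for N4-C2 came out 0.03 Å too short, which counts as a hit. The product has an N4-C2 distance of 1.45 Å at the product end of the path.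

Lengths alone leave open how much bonding is there, so bond orders come next. Charges are IAO charges and bond orders are Wiberg bond orders in the IAO basis, at B3LYP-D3(BJ)/def2-SVP.

For the two bonds that form and break, the saddle point has O7-C1 with a bond order of 0.29 at the transition state and N4-C2 with a bond order of 0.19. On the imidate side of the ring stand C3-O7 with a bond order of 1.38 and N4-C3 with a bond order of 1.59. On the allyl side stand C1-C8 with a bond order of 1.31 and C8-C2 with a bond order of 1.63.

Now put those on a scale from one end of the path to the other. O7-C1 stands at 68% of its change in bond order, and N4-C2 stands at 19% of its change in bond order. The two forming and breaking bonds have made 43% of their change in bond order on average.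

On where the saddle point sits along the path: the blind forecast that the transition state would be central holds: the transition state is central.

And the sequence of the two bonds? At the transition state, O7-C1 is further along than N4-C2, and along the path N4-C2 lags behind O7-C1. The step has a synchronicity of 0.44 at the transition state. The motion over the saddle point is worth writing down as well. O7-C1 makes up 46% of the stretching of the two forming and breaking bonds in the imaginary mode, and N4-C2 makes up 54% of the stretching of the two forming and breaking bonds in the imaginary mode.

Charges on three ring atoms, each at both points, for later reference. O7 carries -0.32 e on O7 at the reactant end of the path, and then -0.47 e on O7 at the transition state. N4 carries -0.47 e on N4 at the reactant end of the path, and then -0.47 e on N4 at the transition state. C2 carries -0.27 e on C2 at the reactant end of the path, and then -0.17 e on C2 at the transition state.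

Last come the energies. The setting, unless another is named: electronic energy with zero-point energy, M06-2X/def2-TZVP//B3LYP-D3(BJ)/def2-SVP, the gas phase, with a barrier measured from the minimum at the reactant end of the path.

The energy balance of the step is a -18.6 kcal/mol reaction energy between the minima at the two ends of the path, in electronic energy with zero-point energy at M06-2X/def2-TZVP//B3LYP-D3(BJ)/def2-SVP in the gas phase.

The climb itself comes out as a barrier of 31.8 kcal/mol above the minimum at the reactant end of the path, in electronic energy with zero-point energy at M06-2X/def2-TZVP//B3LYP-D3(BJ)/def2-SVP in the gas phase.

The blind forecast of 24.5 kcal/mol for the barrier in electronic energy with zero-point energy above the minimum at the reactant end of the path at M06-2X/def2-TZVP//B3LYP-D3(BJ)/def2-SVP in the gas phase came out 7.3 kcal/mol too low.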